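`COC(=O)[C:1]1=[C:4](C(=O)OC)[CH2:8][C:6](=O)[O:5][CH2:2]1`

Start with what sits on the ring. The two ring alkene carbons, C1 and C4, each carry a methyl ester group, and these two carbons share the one carbon-carbon double bond of the ring. On its other side C1 is bonded to the methylene carbon C2, and C2 is bonded to the ring oxygen O5. On its other side C4 is bonded to the methylene carbon C8, and C8 is bonded to the carbonyl carbon C6. C6 carries its own carbonyl oxygen and closes the ring through O5. The ring as drawn has six atoms, five carbons and one oxygen.

The reaction as drawn is `COC(=O)[C:1]1=[C:4](C(=O)OC)[CH2:8][C:6](=O)[O:5][CH2:2]1>>COC(=O)[C:1]([C:4](C(=O)OC)=[CH2:8])=[CH2:2].O=[C:6]=[O:5]`. As drawn, from left to right, this step is a retro-hetero-Diels-Alder loss of carbon dioxide from a 3,6-dihydro-2-pyranone to a diene.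

Reading the two sides against each other, two bonds break, C8-C6 and C2-O5. C6 and O5 leave as carbon dioxide, and O5-C6 gains double-bond character. C8-C4 and C1-C2 each rise to a double bond, and C4-C1 drops to a single bond. The four carbons C2, C1, C4 and C8 remain as the diene, with the ester groups on its two inner carbons. Neither ester group sits on an atom of the two bonds that break.

The forecaster thought that nothing else in the molecule needed to move. It expected a single transition state and one smooth stage, with no intermediate on the way. The forecaster reasoned that the ester groups would conjugate with the growing diene and mildly stabilise the transition state. It judged that stretching two sigma bonds at once would be the real cost of the barrier. On the sequence, the forecaster reasoned that the carbon of carbon dioxide was the electrophilic end. In the ring-building direction the carbon-carbon bond would form first. Going the other way, C2-O5 should lengthen and break ahead of C8-C6. It thought the alkyl carbon-oxygen bond the weaker of the two. The forecaster reasoned that bond breaking dominated the step and that the step ran uphill in electronic energy. It concluded that the transition state should look like the product and lie late.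

Now the path itself. The level is B3LYP-D3(BJ)/def2-SVP in the gas phase and the energies are given in electronic energy, unless something else is named; a barrier is counted from the minimum at the reactant end of the path. By bond order is meant the Wiberg bond order in the IAO basis, by charge the IAO charge.

The two ring bonds that have to go are the ones to watch along the way. 3% into the stretch of the path in which the bonds change, the electronic energy at B3LYP-D3(BJ)/def2-SVP in the gas phase stands at 12.4 kcal/mol above the minimum at the reactant end of the path; C8-C6 is 1.54 Å long (bond order 0.92), C2-O5 is 1.59 Å long (0.86).

Where along the path does the top lie? The transition state lies at 53% of the stretch of the path in which the bonds change. And how do the two ring bonds look close to that place? 51% into the stretch of the path in which the bonds change, the electronic energy at B3LYP-D3(BJ)/def2-SVP in the gas phase stands at 40.7 kcal/mol above the minimum at the reactant end of the path; C8-C6 is 1.82 Å long (bond order 0.56), C2-O5 is 2.12 Å long (0.32). The blind forecast that the transition state would be late does not hold: judged by how far the bond changes have come, the transition state is central. At the transition state, C8-C6 is less advanced than C2-O5.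

How high is that top? The calculation gives a 40.8 kcal/mol barrier in electronic energy above the minimum at the reactant end of the path at B3LYP-D3(BJ)/def2-SVP in the gas phase. Right beside it stands a 45.8 kcal/mol barrier in electronic energy above the minimum at the reactant end of the path at ωB97M-V/def2-TZVP//B3LYP-D3(BJ)/def2-SVP in the gas phase. On the height of the climb, the blind forecast of 35.0 kcal/mol for the barrier in electronic energy above the minimum at the reactant end of the path at B3LYP-D3(BJ)/def2-SVP in the gas phase came out 5.8 kcal/mol too low.

Do the two ring bonds change together or one after the other? C2-O5 is half changed at 42% of the stretch of the path in which the bonds change, and C8-C6 is half changed at 57% of that stretch. As for the sequence, the blind forecast that C2-O5 would change before C8-C6 along the path has the numbers leaning in its favour: they put C2-O5 ahead, though not by enough on every measure for a firm call. The forecast that the path would run in one stage holds: along the path the bonds change in one stage.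

The next place to look is the closing part of the stretch, at the same two ring bonds. 97% into the stretch of the path in which the bonds change, the electronic energy at B3LYP-D3(BJ)/def2-SVP in the gas phase stands at 20.3 kcal/mol above the minimum at the reactant end of the path; C8-C6 is 2.38 Å long (bond order 0.08), C2-O5 is 2.42 Å long (0.03). The point at 97% of that stretch is not the path's end: its energy stands 24.7 kcal/mol above the minimum at the product end of the path. The step as a whole has a -4.4 kcal/mol reaction energy in electronic energy between the minima at the two ends of the path at B3LYP-D3(BJ)/def2-SVP in the gas phase. The blind forecast that the step would run uphill does not hold at this level.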